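The bonds to be made and broken stand in the labelled reaction: `COc1ccccc1[C:1]1([C:4](=O)[N:3]=[N+:6]=[N-:8])CC1>>COc1ccccc1[C:1]1([N:3]=[C:4]=O)CC1.[N:6]#[N:8]`. C1-N3 forms, and C1-C4 and N3-N6 break. The step drawn here, read from left to right, is a Curtius rearrangement. C1 belongs to a three-membered ring and carries a benzene ring with a methoxy group. C4 is the carbonyl carbon of the group on C1, and N3 is joined to C4 and to N6. On the right-hand side N3 stands on C1, and C4-N3 rises to a double bond, while C4 keeps its oxygen. N6 and N8 leave as the nitrogen molecule, with N6-N8 rising from a double to a triple bond.

The saddle point and the minima on both sides were optimised at B3LYP-D3(BJ)/def2-SVP, and every other level here is a single point on those geometries. How high is the barrier at the level of the optimisation? What do the single points give for the barrier and for the reaction energy? How far does each barrier stand from the value at the geometry's own level?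

The level is B3LYP-D3(BJ)/def2-SVP in the gas phase and the energies are given in electronic energy, unless something else is named; a barrier is counted from the reactant at its lowest located minimum. The optimised structures give the step a 39.9 kcal/mol barrier in electronic energy above the reactant at its lowest located minimum at B3LYP-D3(BJ)/def2-SVP in the gas phase. One single point on these structures gives a 39.3 kcal/mol barrier in electronic energy above the reactant at its lowest located minimum at B3LYP/def2-SVP//B3LYP-D3(BJ)/def2-SVP in the gas phase. The other single point gives a 34.5 kcal/mol barrier in electronic energy above the reactant at its lowest located minimum at B3LYP/6-31G(d)//B3LYP-D3(BJ)/def2-SVP in the gas phase.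

Now the reaction energies. The full step, from `COc1ccccc1C1(C(=O)N=[N+]=[N-])CC1` to `COc1ccccc1C1(N=C=O)CC1` and `N#N`, comes with a reaction energy of -41.4 kcal/mol in electronic energy between the separate, relaxed molecules of the two sides at B3LYP-D3(BJ)/def2-SVP in the gas phase. The first single point on the minima gives a reaction energy of -44.5 kcal/mol in electronic energy between the separate, relaxed molecules of the two sides at B3LYP/def2-SVP//B3LYP-D3(BJ)/def2-SVP in the gas phase. The second gives a reaction energy of -45.1 kcal/mol in electronic energy between the separate, relaxed molecules of the two sides at B3LYP/6-31G(d)//B3LYP-D3(BJ)/def2-SVP in the gas phase.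

There remains the shift of each barrier, taken in the order used above. For the first single point, set against B3LYP-D3(BJ)/def2-SVP, B3LYP/def2-SVP//B3LYP-D3(BJ)/def2-SVP moves the barrier, counted from the reactant at its lowest located minimum, by 0.6 kcal/mol, which counts as about the same, both in electronic energy in the gas phase. For the second, set against B3LYP-D3(BJ)/def2-SVP, B3LYP/6-31G(d)//B3LYP-D3(BJ)/def2-SVP lowers the barrier, counted from the reactant at its lowest located minimum, by 5.4 kcal/mol, both in electronic energy in the gas phase. Outside that comparison, ωB97M-V/def2-TZVP, which benchmarks usually find more accurate, gives this step a barrier of 32.4 kcal/mol and a reaction energy of -50.6 kcal/mol on the same geometries.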